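Bonds to account for in `C[C:1](=[N:7]\O)/[C:9](C)=[CH:2]/N>>C[C:1]1=[C:9](C)[CH:2](N)[N:7]1O`: C2-N7, C9-C2, C1-C9 and C1-N7. This step is classed by the bonds that change in it: a carbon-nitrogen bond forms, a carbon-carbon single bond becomes a double bond, a carbon-carbon double bond becomes a single bond and a carbon-nitrogen double bond becomes a single bond; the other members are steps that start from one molecule, taken from a public data set and computed anew, that share this pattern. Of a structure only the changing bonds, and which of them have an atom in common, decide on membership; 9 non-hydrogen atoms is the largest member's size.

The reactant is an open chain whose backbone runs N7, C1, C9, C2, with a double bond at each end of that run and the single bond C1-C9 in the middle. N7 is the nitrogen of an oxime and bears a hydroxyl group. C1 bears a methyl group, and C9 bears a methyl group as well. C2 bears one hydrogen and an amino group. That end of the chain is an enamine. N7 and C2 are three bonds apart along the backbone.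

In this step the two ends join: C2-N7 forms, and no bond breaks outright. C9-C2 drops to a single bond, C1-N7 drops to a single bond, and C1-C9 rises to a double bond. At the saddle point the reacting atoms form a ring of four atoms.

The product has a new four-membered ring of one nitrogen and three carbons, and its one double bond is C1-C9. N7 now has three single bonds, to C1, C2 and the hydroxyl oxygen. C2 is now a saturated carbon carrying N7, C9, the amino group and its hydrogen.

The two barriers are taken from the minimum at the reactant end of the path; one level serves throughout, B3LYP-D3(BJ)/def2-SVP in the gas phase, for geometries and harmonic frequencies too; in this class one molecule passes through the saddle point. The energy that vibrations keep at absolute zero, the zero-point energy, differs between starting point and saddle point: that difference is added to the electronic barrier. This step's barrier goes from 30.4 kcal/mol in electronic energy to 29.8 kcal/mol with zero-point energy: by -0.6 kcal/mol. Among 212 steps of this class the correction runs from -2.0 kcal/mol to -0.8 kcal/mol in four cases of five, with -1.3 kcal/mol as its median; the step told here lies over that range. Taking 1.3 kcal/mol off the electronic barrier of each of these steps gave the one with zero-point energy to within 0.7 kcal/mol in at least four cases in five: the margin to keep. The rule's answer for this step is 29.1 kcal/mol, the calculated barrier 29.8 kcal/mol; they part by 0.7 kcal/mol: inside the margin; the margin is the greater distance from the median to an end of the range, so a step past the end nearer the median may still fall inside it.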